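Three groups sit on the reacting atoms of `C[c:9]1[n:2][n:6](-c2cccc(C(=O)C(F)(F)F)c2)[c:5](=O)[o:7]1>>C[C:9]#[N+:2][N-:6]c1cccc(C(=O)C(F)(F)F)c1.O=[C:5]=[O:7]`: a methyl group on C9, a benzene ring on N6, and an exocyclic carbonyl oxygen on C5. The step drawn here, read from left to right, is a loss of carbon dioxide from a 1,3,4-oxadiazol-2(3H)-one to a nitrile imine. The reactant `C[c:9]1[n:2][n:6](-c2cccc(C(=O)C(F)(F)F)c2)[c:5](=O)[o:7]1` is built on a five-membered ring whose atoms run C9, N2, N6, C5, O7 and back to C9, with two adjacent nitrogens, one oxygen and two carbons. C9 stands between N2 and O7, C5 stands between N6 and O7, and O7 links the two ring carbons. The benzene ring on N6 carries a trifluoroacetyl group meta to N6, a ketone carbonyl whose carbon bears a trifluoromethyl group; these atoms lie outside the labelled set, and none of their bonds changes as drawn. One molecule gives two in this step. C9-O7 breaks and N6-C5 breaks, and with these two bonds gone the five-membered ring is open. C9-N2, drawn as a double bond in the ring, rises to a triple bond in the product `C[C:9]#[N+:2][N-:6]c1cccc(C(=O)C(F)(F)F)c1`, where N2 bears a formal positive charge and N6 a formal negative charge. C9 still carries its methyl group and N6 its substituted benzene ring, while the bond between N2 and N6 stays in place. C5-O7 rises to a double bond, and C5, now free of N6, holds O7 and its carbonyl oxygen by two double bonds in `O=C=O`, carbon dioxide. Both barriers are electronic energies in the gas phase, counted from the reactant at its lowest located minimum, on geometries from B3LYP-D3(BJ)/def2-SVP. From M06-2X/def2-TZVP to ωB97M-V/def2-TZVP this step's barrier goes from 58.3 kcal/mol to 58.9 kcal/mol: by +0.6 kcal/mol. That move has a median of +0.7 kcal/mol in its class (35 steps computed alike) and runs from +0.5 kcal/mol to +1.4 kcal/mol in eight of ten: this step lies inside that span. What to allow for on a next step of this class computed alike: 0.7 kcal/mol around the barrier at M06-2X/def2-TZVP with the class's median added, as in eight of ten or more of these steps. Held against this step: the sum, 59.0 kcal/mol, lies 0.1 kcal/mol from the barrier at ωB97M-V/def2-TZVP, 58.9 kcal/mol: inside the allowance.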